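The question is how high the barrier of the step `Cl/[CH:6]=[CH:9]/[CH:5]=[O:3].CO/[CH:7]=[CH:8]\C>>CO[C@@H:7]1[O:3][CH:5]=[CH:9][C@H:6](Cl)[C@@H:8]1C` lies and what its transition state looks like.

The forecaster could see the structures, the bonds that change, the level and the medium; it could see no energy, no length and no bond order of the calculation. The step drawn here, read from left to right, is a hetero-Diels-Alder reaction of a heterodiene with an alkene. Partner A is `[O:3]=[CH:5]/[CH:9]=[CH:6]/Cl`, which bears O3, C5, C6 and C9, and partner B is `C/[CH:8]=[CH:7]\OC`, which bears C7 and C8.

The drawing gives the connections. Partner A is the chain O3, C5, C9, C6: O3 is double-bonded to C5, C5 is joined to C9, and C9 is double-bonded to C6, which carries the chlorine. In partner B, C7 and C8 share a double bond; C7 carries the methoxy group and C8 the methyl group. In the drawn product, C6-C8 and O3-C7 are new bonds, and a ring of six atoms closes through O3, C5, C9, C6, C8 and C7. C6-C9 drops to a single bond, C5-O3 drops to a single bond and C8-C7 drops to a single bond, while C9-C5 rises to a double bond.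

The forecaster reasoned that C8 would act as the nucleophilic end of partner B. It thought that C6 would be the electrophilic end of partner A. It reasoned that the methoxy group would stabilise positive charge at C7. The forecaster assumed that O3 would be a weak nucleophile towards C7 until C6-C8 had largely developed. It expected C6-C8 to be the shorter of the two forming bonds at the transition state and O3-C7 to stay long. The forecaster argued that the chlorine would make C6 a better electrophile and would lower the barrier somewhat. It expected the methyl group and the cis geometry to add a mild cost that would partly offset this. The forecaster concluded that both forming bonds would remain distant from their final lengths at the transition state. It concluded that the transition state would be early and reactant-like.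

The climb comes first. Here the level is ωB97M-V/def2-TZVP//B3LYP-D3(BJ)/def2-SVP in the gas phase, energies are told in electronic energy and a barrier is measured from the separated molecules, save where something else is named. The barrier in electronic energy above the separated molecules in the gas phase, always with the saddle point and the minima on both sides as optimised at B3LYP-D3(BJ)/def2-SVP, comes to 8.8 kcal/mol at B3LYP-D3(BJ)/def2-SVP, 18.2 kcal/mol at B3LYP/6-31G(d), 14.6 kcal/mol at B3LYP-D3(BJ)/def2-TZVP, 12.2 kcal/mol at PBE0-D3(BJ)/def2-TZVP and 16.5 kcal/mol at ωB97M-V/def2-TZVP. The blind forecast of 18.0 kcal/mol for the barrier in electronic energy above the separated molecules at ωB97M-V/def2-TZVP//B3LYP-D3(BJ)/def2-SVP in the gas phase lies 1.5 kcal/mol over the calculated value and counts as a hit.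

Over the whole step, the calculation has a reaction energy that comes to -36.6 kcal/mol between the separate, relaxed molecules of the two sides, in electronic energy at ωB97M-V/def2-TZVP//B3LYP-D3(BJ)/def2-SVP in the gas phase. Between the frontier orbitals of the separate partners, the gap from the HOMO of partner A to the LUMO of partner B at B3LYP-D3(BJ)/def2-SVP, 8.2 eV, is larger than the gap from the HOMO of partner B to the LUMO of partner A at B3LYP-D3(BJ)/def2-SVP, 3.6 eV.

Next is the geometry of the saddle point. The optimised structure has C6-C8 at 1.99 Å at the transition state. The forecast of 2.05 Å for C6-C8 is 0.06 Å longer than the calculated value and counts as a hit. The carbon-oxygen contact in the same structure stands at O3-C7 at 2.35 Å. The forecast of 2.55 Å for O3-C7 is 0.20 Å longer than the calculated value. The closed ring has C6-C8 at 1.54 Å at the product end of the path and O3-C7 at 1.44 Å.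

The last question is how far the bonds have come. By bond order is meant the Wiberg bond order in the IAO basis, by charge the IAO charge, at B3LYP-D3(BJ)/def2-SVP. The forming bonds show a C6-C8 bond order of 0.51 at the transition state and an O3-C7 bond order of 0.19. Inside partner A, the computed structure has a C9-C5 bond order of 1.38, a C6-C9 bond order of 1.32 and a C5-O3 bond order of 1.51. Inside partner B, it has a C8-C7 bond order of 1.35. C6-C8 has covered 52% of the way to its product bond order, and O3-C7 has covered 21% of the way to its product bond order. The two forming bonds have made 36% of their change in bond order on average. The blind forecast that the transition state would be early holds: the transition state is early.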